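Notes to self, start from the drawing. In `C[N:4]=[N+:5]=[N-:1]` the three nitrogens form a chain: N4 carries the methyl group, N5 stands in the middle with the formal plus charge, and N1 is the bare end with the formal minus charge. In `Clc1cccc(C[C:9]#[CH:6])c1` C6 and C9 share the triple bond. C6 is the terminal carbon with its one hydrogen, and C9 carries the methylene group that links to the benzene ring, where the chlorine sits meta to that link.

The whole reaction as drawn is `C[N:4]=[N+:5]=[N-:1].Clc1cccc(C[C:9]#[CH:6])c1>>C[n:4]1[n:5][n:1][c:9](Cc2cccc(Cl)c2)[cH:6]1`. Two bonds form in either direction, and a ring of five atoms closes, three of them nitrogen. The fork is which nitrogen end meets which carbon. On the substituted carbon at terminal nitrogen path, N4-C6 and N1-C9 form, giving `C[n:4]1[cH:6][c:9](Cc2cccc(Cl)c2)[n:1][n:5]1`, where the methyl-bearing ring atom is bonded to the ring carbon with the hydrogen. On the substituted carbon at substituted nitrogen path, N4-C9 and N1-C6 form, giving `Cn1nncc1Cc1cccc(Cl)c1`, where the methyl group and the benzyl group stand on neighbouring ring atoms.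

What would one guess from the structures alone? The forecaster judged that the alkyne would be essentially unactivated. It thought that the meta chlorine would have no meaningful reach. With such an alkyne the two ends of the azide should show a slight preference at most. The forecaster mistook N1 for the more nucleophilic end, which in an azide is the substituted nitrogen, here N4, and took C6 as the more accessible end, so it reasoned that orbital overlap and charge matching should nudge N1 toward C6. Against that, the same pairing would bring the benzyl group on C9 into close quarters with the methyl group on N4. The forecaster expected that these two small effects would cancel, and it expected that the barriers would come out effectively equal, with a narrow gap between them.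

What follows is electronic energy at ωB97M-V/def2-TZVP on geometries from B3LYP-D3(BJ)/def2-SVP in the gas phase, with each barrier counted from the separated molecules, wherever nothing else is named. The blind forecast that the two barriers would come out about the same does not hold: the barrier in electronic energy above the separated molecules at ωB97M-V/def2-TZVP//B3LYP-D3(BJ)/def2-SVP in the gas phase on the substituted carbon at terminal nitrogen path, 19.8 kcal/mol, is higher than that on the substituted carbon at substituted nitrogen path, 18.0 kcal/mol. On the size of the gap, the blind forecast of 0.6 kcal/mol for the gap between the two barriers in electronic energy above the separated molecules at ωB97M-V/def2-TZVP//B3LYP-D3(BJ)/def2-SVP in the gas phase came out 1.2 kcal/mol too small.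

Now the saddle points themselves. The charges are IAO charges and the bond orders are of Wiberg's kind, in the IAO basis, at B3LYP-D3(BJ)/def2-SVP. At each transition state the reacting atoms form a ring of five atoms.

The substituted carbon at terminal nitrogen path reaches its saddle point with N4-C6 at 2.17 Å and N1-C9 at 2.21 Å at the transition state of the substituted carbon at terminal nitrogen path. Set against each other, N4-C6 at the transition state of the substituted carbon at terminal nitrogen path, 2.17 Å, is shorter than N1-C9, 2.21 Å. In terms of progress, N4-C6 and N1-C9 are about equally far along at the transition state of the substituted carbon at terminal nitrogen path.

Same questions for the other path, which comes to N4-C9 at 2.23 Å and N1-C6 at 2.12 Å at the transition state of the substituted carbon at substituted nitrogen path. Here N4-C9 at the transition state of the substituted carbon at substituted nitrogen path, 2.23 Å, is longer than N1-C6, 2.12 Å. As for progress, N1-C6 and N4-C9 are about equally far along at the transition state of the substituted carbon at substituted nitrogen path.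

Where do the two saddle points stand along their paths? The transition state is early in both paths.

Next the charges, atom by atom, beginning with the bare nitrogen end. The charge on N1 at the transition state of the substituted carbon at terminal nitrogen path, -0.18 e, and that at the transition state of the substituted carbon at substituted nitrogen path, -0.17 e, are about the same. The substituted carbon shows up as C9 with a charge of -0.04 e at the transition state of the substituted carbon at terminal nitrogen path and as C9 with a charge of 0.00 e at the transition state of the substituted carbon at substituted nitrogen path. For the terminal carbon the pair is C6 with a charge of -0.21 e at the transition state of the substituted carbon at terminal nitrogen path and C6 with a charge of -0.23 e at the transition state of the substituted carbon at substituted nitrogen path.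

Now the two barriers side by side. The barrier in electronic energy above the separated molecules at ωB97M-V/def2-TZVP//B3LYP-D3(BJ)/def2-SVP in the gas phase of the substituted carbon at substituted nitrogen path lies 1.8 kcal/mol below that of the substituted carbon at terminal nitrogen path. The substituted carbon at substituted nitrogen path is favoured over the substituted carbon at terminal nitrogen path, of the paths computed.

Then the far end of each path, the two isomeric ring products. Here the reaction energy in electronic energy between the separate, relaxed molecules of the two sides at ωB97M-V/def2-TZVP//B3LYP-D3(BJ)/def2-SVP in the gas phase on the substituted carbon at terminal nitrogen path, -76.1 kcal/mol, and that on the substituted carbon at substituted nitrogen path, -76.7 kcal/mol, are about the same.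

One last look at the pair of barriers, with the energies taken from the geometry method itself: the barrier in electronic energy above the separated molecules at B3LYP-D3(BJ)/def2-SVP in the gas phase on the substituted carbon at terminal nitrogen path, 14.2 kcal/mol, is higher than that on the substituted carbon at substituted nitrogen path, 11.9 kcal/mol.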